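Notes to self on one swap at a furan. The ring in `CC[c:5]1[cH:2][cH:3][cH:1]o1` has an ethyl group on C5, and the ring in `Br[c:5]1[cH:2][cH:3][cH:1]o1` has a bromine on that same atom. C1, the other carbon bonded to the ring oxygen, bears a hydrogen in both. The partner in both is the aldehyde `[O:4]=[CH:7]CF`, with fluorine on the carbon next to C7. Drawn for the ethyl member, the step is `CC[c:5]1o[cH:1][cH:3][cH:2]1.FC[CH:7]=[O:4]>>CC[C@@:5]12O[C@@H:1]([CH:3]=[CH:2]1)[C@@H:7](CF)[O:4]2`. Two bonds form, C1-C7 and C5-O4. C7-O4 drops to a single bond. Inside the old ring, C3-C2 rises to a double bond, while C1-C3 and C2-C5 drop to single bonds. The varied group stands directly on C5, an atom that gains a bond. Both members take the endo approach, and the reacting atoms form a ring of six atoms at the transition state.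

The forecaster reasoned that the furan would supply the electrons to the aldehyde. It reasoned that an ethyl group on C5 would stabilize positive charge there and would raise the occupied orbitals of the furan. It judged that bromine on C5 would pull density out of the ring and destabilize a cationic C5. It concluded that the ethyl member would have the lower barrier, and it guessed a size for the gap.

Unless something else is named, an energy here is an electronic energy at ωB97M-V/def2-TZVP on geometries from B3LYP-D3(BJ)/def2-SVP in the gas phase and a barrier is counted from the separated molecules. The blind forecast that the ethyl member would have the lower barrier holds: the barrier in electronic energy above the separated molecules at ωB97M-V/def2-TZVP//B3LYP-D3(BJ)/def2-SVP in the gas phase for the ethyl member, 17.7 kcal/mol, is lower than that for the bromo member, 20.7 kcal/mol. As for the size of the gap, the blind forecast of 2.5 kcal/mol for the gap by which the ethyl member would lie below the other, both barriers taken in electronic energy above the separated molecules at ωB97M-V/def2-TZVP//B3LYP-D3(BJ)/def2-SVP in the gas phase, came out 0.5 kcal/mol too small, which counts as a hit. In the calculation, the barrier in electronic energy above the separated molecules at ωB97M-V/def2-TZVP//B3LYP-D3(BJ)/def2-SVP in the gas phase of the bromo member lies 3.0 kcal/mol above that of the ethyl member.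

Now the two transition states, one bond at a time. Bond orders are Wiberg bond orders in the IAO basis and charges are IAO charges, at B3LYP-D3(BJ)/def2-SVP. The bond to ask about is C5-O4, on the atom that carries the varied group, and then its partner C1-C7. The two members are about the same in the C1-C7 distance, the C5-O4 distance, the charge on C1, the charge on C7 and the charge on O4, all at the transition state. Within each member, C1-C7 is further along than C5-O4 at the transition state of the ethyl member, and at the transition state of the bromo member, C5-O4 is less advanced than C1-C7. Along the path, the transition state is central in both members. The contrast sits on the atom bearing the group: the charge on C5 at the transition state of the ethyl member, 0.33 e, is more positive than that at the transition state of the bromo member, 0.22 e.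

Now the end of the step: the reaction energy in electronic energy between the separate, relaxed molecules of the two sides at ωB97M-V/def2-TZVP//B3LYP-D3(BJ)/def2-SVP in the gas phase for the bromo member, -2.2 kcal/mol, is higher than that for the ethyl member, -3.3 kcal/mol. Last note, for the geometry's own level: the barrier in electronic energy above the separated molecules at B3LYP-D3(BJ)/def2-SVP in the gas phase for the bromo member, 18.7 kcal/mol, is higher than that for the ethyl member, 15.7 kcal/mol.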